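I begin with the ring in which the bonds change, and I read it off the reaction as drawn: `COC(=O)[C:1](C#N)=[N+:2]=[N-:3].C1COC([C:8]#[N:6])O1>>COC(=O)[C@:1]1(C#N)[N:2]=[N:3][N:6]=[C:8]1C1OCCO1`. Five atoms make that ring: C1, N2, N3, N6 and C8. On the left, C1 carries an ester group and a cyano group and is bonded to N2, and N2 is bonded to N3. The second molecule brings C8 and N6, joined by a triple bond. Two bonds form: C1-C8 and N3-N6. C1-N2 drops to a single bond. C8-N6 is drawn triple on the left and double on the right. As drawn, from left to right, this step is a 1,3-dipolar cycloaddition of a diazo compound to a cyano group.

Now the open questions. How high is the barrier of this step? In which kind of energy do I state it? From which zero do I count it?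

I fix my terms: the level is ωB97M-V/def2-TZVP//B3LYP-D3(BJ)/def2-SVP in the gas phase, the energies are given in electronic energy and a barrier is counted from the separated molecules, unless something else is named. On those terms, the step has a barrier of 24.8 kcal/mol at ωB97M-V/def2-TZVP//B3LYP-D3(BJ)/def2-SVP in the gas phase, in electronic energy, above the separated molecules.

I go through the kinds of energy one at a time. The next term is the vibrational energy that a molecule keeps even in its lowest vibrational state. With that term included, I write down a barrier of 25.6 kcal/mol at ωB97M-V/def2-TZVP//B3LYP-D3(BJ)/def2-SVP in the gas phase, in electronic energy with zero-point energy, above the separated molecules. Enthalpy is my next stop. The calculation places the saddle point at a barrier of 25.1 kcal/mol at ωB97M-V/def2-TZVP//B3LYP-D3(BJ)/def2-SVP in the gas phase, in enthalpy, above the separated molecules. Then I take the free energy. Here I note a barrier of 39.3 kcal/mol at ωB97M-V/def2-TZVP//B3LYP-D3(BJ)/def2-SVP in the gas phase, in free energy (harmonic, 1 atm), above the separated molecules. The low modes are the next thing to treat. Treated that way, the count comes to a barrier of 40.0 kcal/mol at ωB97M-V/def2-TZVP//B3LYP-D3(BJ)/def2-SVP in the gas phase, in free energy (low modes after Grimme, 1 atm), above the separated molecules. The standard state is the final thing to vary. I change it and get a barrier of 37.4 kcal/mol at ωB97M-V/def2-TZVP//B3LYP-D3(BJ)/def2-SVP in the gas phase, in free energy (harmonic, 1 M), above the separated molecules. With both changes in place, I have a barrier of 38.1 kcal/mol at ωB97M-V/def2-TZVP//B3LYP-D3(BJ)/def2-SVP in the gas phase, in free energy (low modes after Grimme, 1 M), above the separated molecules.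

Now I move the zero. The second starting point is the complex that the two molecules form, the minimum at the reactant end of the path. From there I get a barrier of 33.1 kcal/mol at ωB97M-V/def2-TZVP//B3LYP-D3(BJ)/def2-SVP in the gas phase, in electronic energy, above the complex of the two partners. Keeping that zero, I note a barrier of 34.9 kcal/mol at ωB97M-V/def2-TZVP//B3LYP-D3(BJ)/def2-SVP in the gas phase, in free energy (harmonic, 1 atm), above the complex of the two partners. I change the standard state again and find a barrier of 34.9 kcal/mol at ωB97M-V/def2-TZVP//B3LYP-D3(BJ)/def2-SVP in the gas phase, in free energy (harmonic, 1 M), above the complex of the two partners.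

How far apart do the two zeros lie? Counted from the complex of the two partners the barrier in electronic energy at B3LYP-D3(BJ)/def2-SVP in the gas phase is 11.4 kcal/mol higher than counted from the separated molecules. The depth of the complex is no sharp number here: in a double-zeta basis close partners borrow each other's basis functions, and that lowers both the complex and the transition state by a few kcal/mol against the separated molecules.

Where does the step lead? I look at the closed ring.

The step has a reaction energy of 6.1 kcal/mol at ωB97M-V/def2-TZVP//B3LYP-D3(BJ)/def2-SVP in the gas phase, in electronic energy, between the minima at the two ends of the path.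

The step shows a reaction energy of 11.5 kcal/mol at B3LYP-D3(BJ)/def2-SVP in the gas phase, in electronic energy, between the minima at the two ends of the path.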